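`C/[C:3](CC#N)=[S+:7]\[O-:6].FC(F)(F)[C:4]#[CH:2]`

The ring to watch at the saddle point has five atoms, C3, S7, O6, C2 and C4, and you can find each of them in the reaction as drawn: `C/[C:3](CC#N)=[S+:7]\[O-:6].FC(F)(F)[C:4]#[CH:2]>>C[C@:3]1(CC#N)[S:7][O:6][CH:2]=[C:4]1C(F)(F)F`. As drawn, from left to right, this step is a 1,3-dipolar cycloaddition of a sulfine (a thiocarbonyl oxide) to an alkyne.

Read the labels with me. In `C/[C:3](CC#N)=[S+:7]\[O-:6]`, C3 carries a methyl group and a cyanomethyl group and is double-bonded to S7, and S7 carries O6. In `[CH:2]#[C:4]C(F)(F)F`, C4 bears the trifluoromethyl group and C2 bears the hydrogen. What has to happen on the way to `C[C@:3]1(CC#N)[S:7][O:6][CH:2]=[C:4]1C(F)(F)F`? C3-C4 forms and O6-C2 forms. C3-S7 drops to a single bond. The product is a five-membered ring with a double bond between C2 and C4.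

The saddle point and the minima on both sides were optimised at B3LYP-D3(BJ)/def2-SVP, and every other level you meet today is a single point on those geometries. So what is open? How high is the barrier at the geometry's own level? What does each other level give for this same saddle point? How large is each shift, and in which direction?

Unless something else is named, an energy here is an electronic energy at B3LYP-D3(BJ)/def2-SVP in the gas phase, and a barrier is counted from the separated molecules. The calculation gives the step a barrier of 9.3 kcal/mol in electronic energy above the separated molecules at B3LYP-D3(BJ)/def2-SVP in the gas phase. Change the basis set alone and this saddle point has a barrier of 18.5 kcal/mol in electronic energy above the separated molecules at B3LYP-D3(BJ)/def2-TZVP//B3LYP-D3(BJ)/def2-SVP in the gas phase. The next pair of levels opens with a barrier of 11.8 kcal/mol in electronic energy above the separated molecules at M06-2X/6-31G(d)//B3LYP-D3(BJ)/def2-SVP in the gas phase. The other member of that pair shows a barrier of 14.1 kcal/mol in electronic energy above the separated molecules at M06-2X/6-311+G(d,p)//B3LYP-D3(BJ)/def2-SVP in the gas phase. The final pair opens with a barrier of 14.2 kcal/mol in electronic energy above the separated molecules at ωB97X-D/def2-SVP//B3LYP-D3(BJ)/def2-SVP in the gas phase. Its other member shows a barrier of 17.1 kcal/mol in electronic energy above the separated molecules at ωB97X-D/6-311+G(d,p)//B3LYP-D3(BJ)/def2-SVP in the gas phase.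

And the product side? Take the levels in the same order. The geometry's own level has a reaction energy of -70.0 kcal/mol in electronic energy between the separate, relaxed molecules of the two sides at B3LYP-D3(BJ)/def2-SVP in the gas phase. Its partner has a reaction energy of -50.1 kcal/mol in electronic energy between the separate, relaxed molecules of the two sides at B3LYP-D3(BJ)/def2-TZVP//B3LYP-D3(BJ)/def2-SVP in the gas phase. The next pair opens with a reaction energy of -74.3 kcal/mol in electronic energy between the separate, relaxed molecules of the two sides at M06-2X/6-31G(d)//B3LYP-D3(BJ)/def2-SVP in the gas phase. Its other member shows a reaction energy of -67.8 kcal/mol in electronic energy between the separate, relaxed molecules of the two sides at M06-2X/6-311+G(d,p)//B3LYP-D3(BJ)/def2-SVP in the gas phase. The final pair opens with a reaction energy of -74.1 kcal/mol in electronic energy between the separate, relaxed molecules of the two sides at ωB97X-D/def2-SVP//B3LYP-D3(BJ)/def2-SVP in the gas phase. Its other member shows a reaction energy of -64.9 kcal/mol in electronic energy between the separate, relaxed molecules of the two sides at ωB97X-D/6-311+G(d,p)//B3LYP-D3(BJ)/def2-SVP in the gas phase.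

Now you can ask about the shifts, each one counted against the geometry's own level. What happens within the first pair? Going from B3LYP-D3(BJ)/def2-SVP to B3LYP-D3(BJ)/def2-TZVP//B3LYP-D3(BJ)/def2-SVP, in electronic energy in the gas phase, raises the barrier, counted from the separated molecules, by 9.2 kcal/mol. For the next pair, going from B3LYP-D3(BJ)/def2-SVP to M06-2X/6-31G(d)//B3LYP-D3(BJ)/def2-SVP, in electronic energy in the gas phase, raises the barrier, counted from the separated molecules, by 2.5 kcal/mol. With the other member of that pair, going from B3LYP-D3(BJ)/def2-SVP to M06-2X/6-311+G(d,p)//B3LYP-D3(BJ)/def2-SVP, in electronic energy in the gas phase, raises the barrier, counted from the separated molecules, by 4.9 kcal/mol. For the final pair, going from B3LYP-D3(BJ)/def2-SVP to ωB97X-D/def2-SVP//B3LYP-D3(BJ)/def2-SVP, in electronic energy in the gas phase, raises the barrier, counted from the separated molecules, by 4.9 kcal/mol. And with its other member, going from B3LYP-D3(BJ)/def2-SVP to ωB97X-D/6-311+G(d,p)//B3LYP-D3(BJ)/def2-SVP, in electronic energy in the gas phase, raises the barrier, counted from the separated molecules, by 7.9 kcal/mol. Outside that comparison, ωB97M-V/def2-TZVP, which benchmarks usually find more accurate, gives this step a barrier of 19.9 kcal/mol and a reaction energy of -57.4 kcal/mol on the same geometries.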